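`C/[C:4](=[N:1]/[NH2:2])[O:5]N`

Two bonds have to break, C4-O5 and N2-H2, and one new bond, O5-H2, forms. In the reactant `C/[C:4](=[N:1]/[NH2:2])[O:5]N` the carbon C4 carries a methyl group, the oxygen O5 with its amino group, and a double bond to N1. N1 is joined to N2, whose hydrogen H2 is the one that moves. When H2 passes to O5 and O5 leaves C4, the oxygen departs as `N[OH:5]`, and what remains of the chain is `C[C-:4]=[N+:1]=[NH:2]`, drawn with a negative formal charge on C4 and a positive one on N1. The atoms that take part, C4, N1, N2, H2 and O5, form a ring of five atoms at the saddle point. The saddle point and the minima on both sides of it were optimised at B3LYP-D3(BJ)/def2-SVP in the gas phase. Each further level enters as a single point on those same structures.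

What remains open is a matter of energy. How high is the barrier of this step, and by how much does the number move when the level is changed while the structures are kept? A convention comes before any energy: unless something else is named, an energy here is an electronic energy at B3LYP-D3(BJ)/def2-SVP in the gas phase, and a barrier is counted from the minimum at the reactant end of the path.

The shifts are taken in turn, starting from the geometry's own level. With the dispersion correction left out of the name and the basis set kept, going from B3LYP-D3(BJ)/def2-SVP to B3LYP/def2-SVP//B3LYP-D3(BJ)/def2-SVP, in electronic energy in the gas phase, moves the barrier, counted from the minimum at the reactant end of the path, by 0.8 kcal/mol, which counts as about the same. With both parts of the name changed, going from B3LYP-D3(BJ)/def2-SVP to ωB97M-V/def2-TZVP//B3LYP-D3(BJ)/def2-SVP, in electronic energy in the gas phase, raises the barrier, counted from the minimum at the reactant end of the path, by 4.8 kcal/mol.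

The barriers themselves come next, in the same order of levels. For the transfer of H2 and the departure of O5, the barrier in electronic energy above the minimum at the reactant end of the path in the gas phase, always with the saddle point and the minima on both sides as optimised at B3LYP-D3(BJ)/def2-SVP, comes to 56.5 kcal/mol at B3LYP-D3(BJ)/def2-SVP, 57.2 kcal/mol at B3LYP/def2-SVP and 61.2 kcal/mol at ωB97M-V/def2-TZVP.

The other quantity of the step is the energy between its two end points, where `C/C(=N/N)ON` stands on one side and the pair `C[C-]=[N+]=N` and `NO` on the other. How does this value come out at each of the three levels? The geometry's own level yields a 41.3 kcal/mol reaction energy in electronic energy between the minima at the two ends of the path at B3LYP-D3(BJ)/def2-SVP in the gas phase. The first single point has a 41.2 kcal/mol reaction energy in electronic energy between the minima at the two ends of the path at B3LYP/def2-SVP//B3LYP-D3(BJ)/def2-SVP in the gas phase. The second single point returns a 45.0 kcal/mol reaction energy in electronic energy between the minima at the two ends of the path at ωB97M-V/def2-TZVP//B3LYP-D3(BJ)/def2-SVP in the gas phase.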